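Student: Here is the step, `CC[C:9]#[N+:3][O-:2].O=C1C=CC(=O)[CH:8]=[C:4]1F>>CC[C:9]1=[N:3][O:2][C@@H:8]2C(=O)C=CC(=O)[C@:4]12F`. Which bonds have to be made, and which broken?

Tutor: Two bonds have to be made, C9-C4 and O2-C8. As drawn, from left to right, this step is a 1,3-dipolar cycloaddition of a nitrile oxide to an alkene. On the left, one molecule is propanenitrile oxide: an ethyl group on C9, a triple bond from C9 to N3, and O2 on N3, with a formal positive charge on N3 and a formal negative charge on O2. The other is a fluorinated para-benzoquinone, a six-membered ring with two carbonyl groups opposite each other. Its C4-C8 double bond carries fluorine on C4 and hydrogen on C8, and each of these two carbons is also bonded to a carbonyl carbon. No bond is broken outright: C9-N3 drops to a double bond, and C4-C8 drops to a single bond. On the right stands one neutral molecule with two fused rings. The new five-membered ring runs through C9, N3, O2, C8 and C4, and it shares C4-C8 with the six-membered ring. C4 now binds fluorine, C9, C8 and a carbonyl carbon, while C8 binds hydrogen, O2, C4 and the other carbonyl carbon. Both are drawn as stereocentres.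

Reaction energies are differences between the separate, relaxed molecules of the two sides; the comparison is of electronic energies in the gas phase; both levels are run on one set of geometries, from B3LYP-D3(BJ)/def2-SVP. This step's reaction energy reads -31.9 kcal/mol at B3LYP-D3(BJ)/def2-SVP and -38.5 kcal/mol at ωB97M-V/def2-TZVP; that is a shift of -6.6 kcal/mol. Over 1,539 counted steps of this class, the median shift is -7.2 kcal/mol and eight of ten fall between -9.6 kcal/mol and -5.8 kcal/mol; among those counted, this step lies inside that span. With a further step of this class in hand, the class's rule gives its reaction energy at ωB97M-V/def2-TZVP as the one at B3LYP-D3(BJ)/def2-SVP less 7.2 kcal/mol, give or take 2.4 kcal/mol (how far the span above reaches from its median); what the margin covers is the shift's spread among the counted steps, not the error of either level. This step by the rule: -31.9 kcal/mol less 7.2 kcal/mol comes to -39.1 kcal/mol; the calculation at ωB97M-V/def2-TZVP has -38.5 kcal/mol; the difference, 0.6 kcal/mol, is inside the margin.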